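`c1ccc([N+:7](=[CH2:2])[O-:1])cc1.CN(C)C(=O)[C:9]#[CH:8]`

Notes for later, worked from the drawings.

Bonds to make: C2-C8 and O1-C9. Bonds to break outright: none as drawn, in `c1ccc([N+:7](=[CH2:2])[O-:1])cc1.CN(C)C(=O)[C:9]#[CH:8]>>CN(C)C(=O)[C:9]1=[CH:8][CH2:2][N:7](c2ccccc2)[O:1]1`. As drawn, from left to right, this step is a 1,3-dipolar cycloaddition of a nitrone to an alkyne.

Go through the partners one at a time. In `c1ccc([N+:7](=[CH2:2])[O-:1])cc1`, N7 holds the phenyl ring, O1 and a double bond to C2; formally N7 is positive and O1 negative, and C2 is a methylene end. In `CN(C)C(=O)[C:9]#[CH:8]`, the triple bond joins C8, which carries the one hydrogen, to C9, which carries the dimethylamide group. So the ends pair up like this: the methylene carbon C2 goes onto C8, and the oxygen O1 goes onto C9, the carbon next to the amide carbonyl.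

The far side is `CN(C)C(=O)[C:9]1=[CH:8][CH2:2][N:7](c2ccccc2)[O:1]1`. Its ring has five members, read round as O1, C9, C8, C2, N7. C2-N7 drops to a single bond there. C8-C9 is drawn triple in one partner and double in the ring. The formal charges on N7 and O1 are gone in the drawing, the phenyl ring stays on N7, and the dimethylamide group stays on C9.

Two conventions before any numbers. The setting, unless another is named: electronic energy, B3LYP-D3(BJ)/def2-SVP, the gas phase, with a barrier measured from the complex of the two partners. By bond order is meant the Wiberg bond order in the IAO basis.

Three things are open: where the transition state lies, how high it stands, and how the two new bonds share out the change.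

Watch the pairs C2, C8 and O1, C9 along the path. Once 24% of the stretch of the path in which the bonds change lies behind, the electronic energy at B3LYP-D3(BJ)/def2-SVP in the gas phase has come to 8.8 kcal/mol above the complex of the two partners; C2-C8 measures 2.28 Å (bond order 0.23), O1-C9 measures 2.36 Å (0.14).

Where does the transition state lie? 35% of the stretch of the path in which the bonds change lies before the transition state.

How high does it stand? The calculation finds a 10.0 kcal/mol barrier at B3LYP-D3(BJ)/def2-SVP in the gas phase, in electronic energy, above the complex of the two partners. Beside that stands a 13.7 kcal/mol barrier at ωB97M-V/def2-TZVP//B3LYP-D3(BJ)/def2-SVP in the gas phase, in electronic energy, above the complex of the two partners.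

How far have the two forming bonds come there in bond order? The two forming bonds have made 30% of their change in bond order at the transition state, on average: by that measure (under 40% early, over 60% late) it is early; where it lies on the way, in per cent of the stretch, is another measure.

Which of them has come further at that point? C2-C8 is further along than O1-C9 at the transition state.

Do they change together or one after the other? Along the path O1-C9 lags behind C2-C8. C2-C8 reaches half of its change at 43% of the stretch of the path in which the bonds change, and O1-C9 reaches half of its change at 64% of that stretch. The path has a single stage.

Back to C2-C8 and O1-C9. Once 75% of the stretch of the path in which the bonds change lies behind, the electronic energy at B3LYP-D3(BJ)/def2-SVP in the gas phase has come to 10.5 kcal/mol below the complex of the two partners; C2-C8 measures 1.60 Å (bond order 0.91), O1-C9 measures 1.85 Å (0.65). At 75% of that stretch the path is not yet at its end: the energy there lies 33.2 kcal/mol above the minimum at the product end of the path. The step comes with a reaction energy of -43.7 kcal/mol at B3LYP-D3(BJ)/def2-SVP in the gas phase, in electronic energy, between the minima at the two ends of the path.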